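Let us put the reactant end on the board, with every bond still as drawn. On one side we have `CC(O)(O)/[N:4]=[NH+:7]/[CH-:5]C`, on the other `[H][H]`. In the chain molecule three atoms sit in a row: the nitrogen N4, the nitrogen N7 and the carbon C5. N4 carries the carbon with the methyl group and the two hydroxyl groups. N7 holds one hydrogen and the formal positive charge. C5 holds a methyl group, one hydrogen and the formal negative charge. The other molecule is simply Ha joined to Hb.

Now the product, `CC(O)(O)[NH:4][NH:7][CH2:5]C`. Reading one drawing against the other, we see what has to happen. C5-Hb forms, N4-Ha forms, and Ha-Hb breaks. The two hydrogens go to the two ends of the three-atom row, and N7 in the middle keeps the hydrogen it already had. Counting round the reacting atoms, N4, N7, C5, Hb and Ha, we get a ring of five atoms at the transition state.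

That leaves us with questions for the path. Where do the atoms stand when the bond changes set in? How high is the top, and where along the path does it lie? And does Ha-Hb give way on its own schedule, or along with one of the new bonds?

We need two conventions on the board. For the bonds, the bond orders are of Wiberg's kind, in the IAO basis. For the energies, the level is B3LYP-D3(BJ)/def2-SVP in the gas phase and the energies are given in electronic energy, unless something else is named; a barrier is counted from the complex of the two partners.

We start at the reactant end of the stretch and look at the two gaps between the hydrogens and the ends of the row, and at the bond between the two hydrogens. The calculation gives us a point there: 1% into the stretch of the path in which the bonds change, the electronic energy at B3LYP-D3(BJ)/def2-SVP in the gas phase stands at 6.8 kcal/mol above the complex of the two partners; C5-Hb is 2.34 Å long (bond order 0.04), N4-Ha is 2.02 Å long (0.07), Ha-Hb is 0.78 Å long (0.92).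

From here we walk toward the top. What we want is its height. The calculation gives a 20.5 kcal/mol barrier in electronic energy above the complex of the two partners at B3LYP-D3(BJ)/def2-SVP in the gas phase. Beside it we write the second value for the same geometry, where the calculation gives a 22.6 kcal/mol barrier in electronic energy above the complex of the two partners at ωB97M-V/def2-TZVP//B3LYP-D3(BJ)/def2-SVP in the gas phase.

Where on the walk do we meet that top? According to the calculation, the transition state lies at 59% of the stretch of the path in which the bonds change.

Next comes the matter of sequence, and here we look at Ha, the hydrogen that has to let go of Hb while it takes hold of N4. The calculation finds that along the path Ha-Hb and N4-Ha change together.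

Then we go over to the product side and look at the same three distances again, now with the two hydrogens at the ends of the row. Near the end of the stretch the calculation gives us this point: 99% into the stretch of the path in which the bonds change, the electronic energy at B3LYP-D3(BJ)/def2-SVP in the gas phase stands at -18.3 kcal/mol above the complex of the two partners; C5-Hb is 1.25 Å long (bond order 0.87), N4-Ha is 1.06 Å long (0.86), Ha-Hb is 1.63 Å long (0.04).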